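`FC(F)(F)[C:1](=[CH2:7])/[CH:9]=[C:3](/C(F)(F)F)[CH3:4]`

I read the drawing before anything else. C3 carries a trifluoromethyl group and a methyl group, and C4 is that methyl carbon. C1 also carries a trifluoromethyl group, and its neighbour at the end of the chain is the methylene C7. C9 bears one hydrogen and links C1 to C3. So the chain runs C4, C3, C9, C1, C7. I write the step down now: `FC(F)(F)[C:1](=[CH2:7])/[CH:9]=[C:3](/C(F)(F)F)[CH3:4]>>FC(F)(F)/[C:1]([CH3:7])=[CH:9]/[C:3](C(F)(F)F)=[CH2:4]`.

H4 starts on C4 and ends on C7. H4-C7 forms and H4-C4 breaks. That settles the two bonds to hydrogen. Now the carbon chain. C4-C3 rises to a double bond. C9-C1 rises to a double bond. C3-C9 drops to a single bond. C1-C7 drops to a single bond.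

As drawn, from left to right, this step is a [1,5]-sigmatropic hydrogen shift. The molecules on the two sides of this step are the same, though atoms have changed places: the step is degenerate.

Next I set out what the forecaster made of these structures. The forecaster reasoned that the hydrogen would pass over in a single concerted transfer. It expected no intermediate on the way, so the path would run in one stage. The forecaster reasoned that the symmetry of the exchange would place H4 midway between C4 and C7. That should make the transition state central. The breaking of H4-C4 and the forming of H4-C7 should keep in step. The forecaster assumed that the trifluoromethyl groups on C1 and C3 would affect the barrier only slightly. It concluded that the two groups might add a little to the barrier.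

Now I walk the path, and I fix my terms for that. Unless the sentence names something else, read every energy as electronic energy at B3LYP-D3(BJ)/def2-SVP in the gas phase and every barrier as measured from the minimum at the reactant end of the path. By bond order is meant the Wiberg bond order in the IAO basis, by charge the IAO charge.

The two bonds to watch are H4-C7 and H4-C4. 2% into the stretch of the path in which the bonds change, the electronic energy at B3LYP-D3(BJ)/def2-SVP in the gas phase stands at 16.2 kcal/mol above the minimum at the reactant end of the path; H4-C7 is 2.06 Å long (bond order 0.05), H4-C4 is 1.11 Å long (0.90).

Where does the transition state lie? The transition state lies at 50% of the stretch of the path in which the bonds change. At the transition state, H4-C4 and H4-C7 are about equally far along. On its position: the blind forecast that the transition state would be central holds: judged by how far the bond changes have come at the transition state, 50% on average (under 40% early, over 60% late), the transition state is central; the per cent of the stretch says where it lies on the way, which is another measure.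

How high is that saddle? From the calculation I take a 39.1 kcal/mol barrier in electronic energy above the minimum at the reactant end of the path at ωB97M-V/def2-TZVP//B3LYP-D3(BJ)/def2-SVP in the gas phase. The path's own profile holds a 34.8 kcal/mol barrier in electronic energy above the minimum at the reactant end of the path at B3LYP-D3(BJ)/def2-SVP in the gas phase. The blind forecast of 36.0 kcal/mol for the barrier in electronic energy above the minimum at the reactant end of the path at B3LYP-D3(BJ)/def2-SVP in the gas phase came out 1.2 kcal/mol too high, which counts as a hit.

Do H4-C4 and H4-C7 move together? H4-C4 has made half of its change by 50% of the stretch of the path in which the bonds change, and H4-C7 has made half of its change by 51% of that stretch. As for the sequence, the blind forecast that the two bonds would change together along the path is left without a verdict here. The forecast that the path would run in one stage holds: along the path the bonds change in one stage.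

I go on along the path and look at H4-C7 and H4-C4 once more. 74% into the stretch of the path in which the bonds change, the electronic energy at B3LYP-D3(BJ)/def2-SVP in the gas phase stands at 24.7 kcal/mol above the minimum at the reactant end of the path; H4-C7 is 1.14 Å long (bond order 0.82), H4-C4 is 1.79 Å long (0.12).

The path goes on beyond the point at 74% of that stretch: the energy there is still 24.7 kcal/mol above the minimum at the product end of the path. The calculation gives a 0.0 kcal/mol reaction energy in electronic energy between the minima at the two ends of the path at B3LYP-D3(BJ)/def2-SVP in the gas phase.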